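The ethyl member: `CC[C:7]#[N+:5][O-:9].C[C:4]#[C:3]Br>>CC[c:7]1[n:5][o:9][c:4](C)[c:3]1Br`. The 3-fluorophenyl member: `Fc1cccc([C:7]#[N+:5][O-:9])c1.C[C:4]#[C:3]Br>>C[c:4]1[o:9][n:5][c:7](-c2cccc(F)c2)[c:3]1Br`. One class holds both reactions shown: taken from left to right as drawn, either one is a 1,3-dipolar cycloaddition of a nitrile oxide to an alkyne.

Same in both reactions: the left-hand partner with the carbon-carbon triple bond C3-C4, bromine on C3 and a methyl group on C4. Facing it stands the nitrile oxide: C7 triple-bonded to N5, N5 bonded to O9, a formal positive charge on N5 and a formal negative charge on O9. The right-hand side of each member is one neutral molecule with a ring of five atoms: C7, N5, O9, C4, C3. New there, for both members: C7-C3 forms and O9-C4 forms, so the bromine-bearing C3 stands next to C7 and the methyl-bearing C4 next to O9. No bonded pair of atoms from the left-hand side is parted. The two triple bonds are gone as such: C7-N5 and C3-C4 are ring bonds on the right-hand side, and the formal charges have disappeared. One group changes. The ethyl member has an ethyl group on C7, the 3-fluorophenyl member a 3-fluorophenyl group on C7, on both sides of the arrow. That puts the group directly on an atom whose bonds change. The fluorine is further off, meta to the ring carbon bonded to C7.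

Gas phase and electronic energy are common to the four reaction energies; at neither level is a structure relaxed again: reactants and products stand as optimised at B3LYP-D3(BJ)/def2-SVP; reaction energies are ranked with their signs, the more negative being the lower, and not ranked at 1.0 kcal/mol or less apart; for both members the reaction energy is taken between the separate, relaxed molecules of the two sides, right-hand side less left-hand side. At B3LYP-D3(BJ)/def2-SVP the ethyl member shows a reaction energy of -85.2 kcal/mol, the 3-fluorophenyl member one of -83.4 kcal/mol, so that the ethyl member lies 1.8 kcal/mol lower. The ethyl member's reaction energy at ωB97M-V/def2-TZVP amounts to -88.7 kcal/mol, the 3-fluorophenyl member's to -87.8 kcal/mol; the two differ by 0.9 kcal/mol: too close to call. The difference, the 3-fluorophenyl member's reaction energy less the ethyl member's, is itself a reaction energy: that of a formal exchange, the 3-fluorophenyl member's reaction run forwards and the ethyl member's run backwards. On going from B3LYP-D3(BJ)/def2-SVP to ωB97M-V/def2-TZVP the reaction energy of the ethyl member shifts by -3.5 kcal/mol, the one of the 3-fluorophenyl member by -4.4 kcal/mol; that takes the difference from +1.8 kcal/mol to +0.9 kcal/mol: a change of 0.9 kcal/mol. The count for this class covers 245 pairs built from 172 reactions: 0.5 kcal/mol is the median size of a difference's change, 3.2 kcal/mol that of a reaction energy's shift; in eight pairs out of ten the change is 1.1 kcal/mol or less; ranking is possible at B3LYP-D3(BJ)/def2-SVP for 156 pairs: at ωB97M-V/def2-TZVP the ranking comes out the same in 135, opposite in none, too close to call in 21; this pair was itself counted for the class. In the case of one more pair from this class, the difference at B3LYP-D3(BJ)/def2-SVP is kept as the estimate at ωB97M-V/def2-TZVP, with 1.1 kcal/mol either way covering eight cases out of ten; the lower member stays the lower in 135 of 156 pairs that can be ranked; one reaction energy alone shifts by 3.2 kcal/mol in the median, at least double the 0.5 kcal/mol of a difference; the accuracy of either level is not what these counts test. Held against that rule, this pair's difference changes by 0.9 kcal/mol, within the rule's 1.1 kcal/mol; the ranking that can be given at B3LYP-D3(BJ)/def2-SVP, with the ethyl member lower, is too close to call at ωB97M-V/def2-TZVP.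

How often such an estimate holds was counted on some computed cases of the class; for further cases it may hold less often.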